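`Fc1ccccc1[C:4]#[N+:5][S-:3].c1csc([C:6]#[CH:2])c1`

The bonds to be made are C4-C2 and S3-C6, and the whole change is drawn as `Fc1ccccc1[C:4]#[N+:5][S-:3].c1csc([C:6]#[CH:2])c1>>Fc1ccccc1-[c:4]1[n:5][s:3][c:6](-c2cccs2)[cH:2]1`. The step drawn here, read from left to right, is a 1,3-dipolar cycloaddition of a nitrile sulfide to an alkyne.

Start with `Fc1ccccc1[C:4]#[N+:5][S-:3]`. A benzene ring with a fluorine next to the point of attachment holds C4. C4 is joined to N5 by a triple bond, and N5 is joined to S3 by a single bond. N5 carries the formal plus charge and S3 the formal minus charge, so the two ends of this chain are C4 and S3. The other partner, `[CH:2]#[C:6]c1cccs1`, has a triple bond between C6 and C2. C6 bears a thiophene ring through the ring carbon next to sulfur, and C2 bears a hydrogen.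

C4 has to reach C2, and S3 has to reach C6. The product, `Fc1ccccc1-[c:4]1[cH:2][c:6](-c2cccs2)[s:3][n:5]1`, has a five-membered ring. In that ring S3 stands between N5 and C6, and C2 stands between C4 and C6, still with its hydrogen. The fluorinated benzene ring stays on C4 and the thiophene ring stays on C6. C4-N5 and C2-C6 are both drawn as triple bonds on the left, and both stand inside the ring on the right.

A chemist planning this reaction wants to know where the transition state lies and what it costs. In what comes, barriers are counted from the complex of the two partners; unless something else is named they are given in electronic energy, in the gas phase, at B3LYP-D3(BJ)/def2-SVP. The bond orders are of Wiberg's kind, in the IAO basis and the charges are IAO charges.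

Where does the transition state lie? The transition state comes at 20% of the stretch of the path in which the bonds change. Judged by how far the bond changes have come, the transition state is early.

How high is the climb to it? In the calculation it comes out as an 18.0 kcal/mol barrier in electronic energy above the complex of the two partners at B3LYP-D3(BJ)/def2-SVP in the gas phase. Right beside it stands a 20.2 kcal/mol barrier in electronic energy above the complex of the two partners at ωB97M-V/def2-TZVP//B3LYP-D3(BJ)/def2-SVP in the gas phase.

How far apart do C4 and C2 stand, and S3 and C6? 20% into the stretch of the path in which the bonds change, the electronic energy at B3LYP-D3(BJ)/def2-SVP in the gas phase stands at 18.0 kcal/mol above the complex of the two partners; C4-C2 is 2.25 Å long (bond order 0.25), S3-C6 is 2.87 Å long (0.18).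

The path has a single stage. C4-C2 and S3-C6 are again the bonds to look at. 98% into the stretch of the path in which the bonds change, the electronic energy at B3LYP-D3(BJ)/def2-SVP in the gas phase stands at 52.8 kcal/mol below the complex of the two partners; C4-C2 is 1.47 Å long (bond order 1.20), S3-C6 is 1.90 Å long (1.05).

At 98% of that stretch the path is not yet at its end: the energy there lies 14.5 kcal/mol above the minimum at the product end of the path. The calculation gives a reaction energy of -67.3 kcal/mol in electronic energy between the minima at the two ends of the path at B3LYP-D3(BJ)/def2-SVP in the gas phase. B3LYP-D3(BJ)/def2-SVP puts this step's reaction energy too high: on the same geometries ωB97M-V/def2-TZVP gives -76.5 kcal/mol.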